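On the board we have `C1CN(CCC1)CC[N:1]1CCC(c2noc3cc(ccc23)F)CC1.C[CH2:4][Br:2]>>C[CH2:4][N@+:1]1(CCN2CCCCC2)CC[C@H](c2noc3cc(F)ccc32)CC1.[Br-:2]`. We read the left side first. N1 sits in a six-membered ring, bonded to two ring methylenes and to a two-carbon chain that ends at the nitrogen of a second six-membered ring. The ring carbon opposite N1 carries a fused ring system with a fluorine on it. C4 is a methylene that bears a methyl group and Br2. On the right, N1 has four carbons around it and a formal positive charge, and Br2 stands alone as bromide. So the N1-C4 bond forms and the C4-Br2 bond breaks. The drawing shows a displacement of halide from an alkyl halide by a tertiary amine.

How high is the barrier of this step? And how does that height change with the kind of energy we quote and with the zero of the count?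

Let us fix the ground first: barriers count from the isolated molecules, in gas-phase electronic energy, where nothing else is named. The source of both geometries and energies is a neural network potential, OrbMol v2. In the calculation this step has a 21.2 kcal/mol barrier, in electronic energy, above the isolated molecules. One initial conformer underlies the barrier.

We keep the same saddle point and turn to the kind of energy. With free energy the step has a 36.4 kcal/mol barrier, in free energy (low modes after Grimme, at 298 K and 1 atm), above the isolated molecules. Put as a shift, free energy instead of electronic energy raises the barrier measured from the separated molecules by 15.2 kcal/mol. The treatment after Grimme places each vibration's entropy between that of a harmonic oscillator and that of a free rotor, the softer the vibration, the closer to the rotor, while zero-point energy and enthalpy stay harmonic.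

Now the zero of the count. The two partners also form a pair of their own, and that pair gives a second zero. Here this step has a 27.2 kcal/mol barrier, in electronic energy, above the two partners' complex. From the partners' complex the electronic barrier is 6.0 kcal/mol higher than from the separated molecules. Turning to free energy once more, this step has a 29.5 kcal/mol barrier, in free energy, above the complex of both partners. The potential was built to copy ωB97M-V/def2-TZVPD.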